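The bond to be made in `C[C:2]#[N+:8][N-:3]/[CH:7]=[N:1]/c1ccccc1Cl>>C[c:2]1[n:8][n:3][cH:7][n:1]1-c1ccccc1Cl` is C2-N1; none has to be broken. The step drawn here, read from left to right, is a ring closure of an N-imidoyl nitrile imine to a 4H-1,2,4-triazole. The reactant is an open chain with a formal charge pair on adjacent nitrogens. C2 carries a methyl group and is triply bonded to N8, which bears the formal positive charge. N8 is joined to N3, which bears the formal negative charge. N3 is singly bonded to C7, a carbon with one hydrogen, and C7 is doubly bonded to N1. N1 carries an ortho-chlorophenyl group. Read along the chain, the atoms run C2, N8, N3, C7, N1, and the two chain ends, C2 and N1, are the pair that meets. The new C2-N1 bond closes a five-membered ring of these atoms. In the same step, N3-C7 gains double-bond character, C7-N1 drops to a single bond, and C2-N8 drops from a triple to a double bond. The product has no formal charges, and N1, now bonded to C2 and C7, bears the aryl group as a ring atom. Counted from the reactant at its lowest located minimum: electronic energies, gas phase, geometries from B3LYP-D3(BJ)/def2-SVP throughout. At B3LYP-D3(BJ)/def2-SVP this step's barrier is 3.6 kcal/mol, at B3LYP-D3(BJ)/def2-TZVP 4.2 kcal/mol: a move by +0.6 kcal/mol. Eight of ten of the 65 steps of its class computed alike show a move between -0.5 kcal/mol and +0.2 kcal/mol, with a median of -0.2 kcal/mol: this step lies over the upper end of that span. The class's median move is small, -0.2 kcal/mol, so it is the allowance that counts; the B3LYP-D3(BJ)/def2-TZVP barrier of a next step computed alike is estimated from its B3LYP-D3(BJ)/def2-SVP barrier by adding the class's median, and 0.4 kcal/mol is the allowance: no fewer than eight of ten counted steps lay within the allowance. If nothing is added, this step's barrier at B3LYP-D3(BJ)/def2-SVP is 0.6 kcal/mol off the one at B3LYP-D3(BJ)/def2-TZVP; the sum with the median is 3.4 kcal/mol, 0.8 kcal/mol the distance left: outside the allowance; here the barrier at B3LYP-D3(BJ)/def2-SVP taken as it is lies nearer than the sum. None of the 65 steps counted is this step.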